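What has to be known before any number can mean something? The structures, so they come first: `CC(C)(C)OC(NCC(OCCCNC(c1cn(c2ncccc2c1=O)C[C:5]#[CH:3])=O)=O)=O.[N+:2](=[N-:7])=[N:6]C1CCCCC1>>C1CCCC([n:6]2[n:2][n:7][c:5](Cn3cc(C(NCCCOC(=O)CNC(=O)OC(C)(C)C)=O)c(c4c3nccc4)=O)[cH:3]2)C1`. In the substrate, C5 bears the methylene group on the ring nitrogen and C3 bears the terminal hydrogen. In the cyclohexyl azide, N6 sits on the cyclohexyl ring, N2 stands in the middle of the azide and N7 stands at its end. In the product, C3 is bonded to N6, C5 is bonded to N7, and N2 lies between N6 and N7. C3-N6 forms, and C5-N7 forms.

The reaction is a cycloaddition of an azide to a terminal alkyne that gives the 1,4-triazole.

What could somebody say from these drawings? The forecaster was given the drawings, the bonds that change, the method and the questions, but no number. The forecaster judged the alkyne to be essentially unactivated, and it thought the cyclohexyl azide a plain alkyl azide. The forecaster reasoned that the main cost would be bending both partners out of linearity. It expected that little of this cost would be repaid early. The forecaster concluded that the barrier should be typical of the unactivated class. The forecaster expected C3-N6 to be the longer of the two forming bonds, since N6 carried the secondary alkyl group and should pyramidalise less readily. The forecaster expected C5-N7 to be the shorter, since N7 would meet no hindrance and C5 should support developing charge.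

Those are reasons, and reasons need testing. What must be fixed before an energy can be read?

The neural network potential OrbMol v2 provided geometries and energies. The potential stands in for ωB97M-V with def2-TZVPD. A small network trained on like steps at the potential's target DFT level corrected geometries and energies alike.

In what comes next, the measure is gas-phase electronic energy, from the partners' complex.

How high does the barrier lie, then? The calculation arrives at an activation barrier of 23.5 kcal/mol. The blind guess of 23.0 kcal/mol for the barrier turned out 0.5 kcal/mol too low. One conformer and arrangement of the partners was followed, and a lower one is not ruled out.

How much energy separates the two sides? The calculation reports an energy of reaction of -73.8 kcal/mol between the two end minima. What do the new bonds look like in the product? The ring there holds C3-N6 at 1.35 Å in the path's last minimum and C5-N7 at 1.36 Å at the path's end.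

Now to the saddle point itself, where a sceptic asks how far each bond has changed. GFN2-xTB supplied the Wiberg bond orders and the charges. For the bonds of the two partners, the computed structure has C3-C5 with a bond order of 2.58 at the saddle, with N6-N2 with a bond order of 1.48 and N2-N7 with a bond order of 2.09. And the bonds that form? They appear with C3-N6 with a bond order of 0.28 and C5-N7 with a bond order of 0.25.

A bond order is one measure, so what are the distances themselves? The computed structure shows a C3-N6 separation of 2.08 Å at the saddle point. The forecast of 2.22 Å for C3-N6 proved 0.14 Å too long.

What of the other forming bond? The same structure has C5-N7 at 2.21 Å in the transition structure. The forecast of 2.08 Å for C5-N7 proved 0.13 Å too short.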